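`c1ccc([C:3]#[N+:5][CH2-:7])cc1.CC(C)[C:1]#[CH:8]`

Both reactions begin with the same molecule, `c1ccc([C:3]#[N+:5][CH2-:7])cc1`, in which C3 carries the phenyl group, N5 stands between C3 and C7, and C7 is the methylene end. Both join it to an alkyne whose C8 bears hydrogen and whose C1 bears a substituent. Two bonds form in each case: C3-C8 and C7-C1. The product of each reaction is a five-membered ring, drawn for the isopropyl member as `CC(C)[C:1]1=[CH:8][C:3](c2ccccc2)=[N:5][CH2:7]1`. In that ring, C1 and C8 are joined by a double bond, as are C3 and N5.

One thing differs, the group on C1: the partner is `C#CC(C)C` in the isopropyl member and `C#Cc1ccc(F)cc1` in the 4-fluorophenyl member. The change therefore sits directly on an atom that gains a bond. What does it do to the barrier? How do the two new bonds stand at each transition state? What do the atoms of the other new bond carry?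

For the energies that answer these questions, unless something else is named, barriers are counted from the separated molecules and given in electronic energy, in the gas phase, at ωB97M-V/def2-TZVP//B3LYP-D3(BJ)/def2-SVP. Going from the isopropyl member to the 4-fluorophenyl member lowers the barrier in electronic energy above the separated molecules at ωB97M-V/def2-TZVP//B3LYP-D3(BJ)/def2-SVP in the gas phase by 1.3 kcal/mol, from 9.9 kcal/mol to 8.6 kcal/mol.

The transition states come next. In comparing them, the charges are IAO charges and the bond orders are of Wiberg's kind, in the IAO basis, at B3LYP-D3(BJ)/def2-SVP. The transition state is early in both members. How does C7-C1, the bond at the changed carbon, stand beside C3-C8? At the transition state of the isopropyl member, C7-C1 and C3-C8 are about equally far along. Setting the two members side by side, the two members are about the same in the share of its change in bond order that C3-C8 has made, the share of its change in bond order that C7-C1 has made, the charge on C7 and the charge on C1, all at the transition state.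

And at the two ends of C3-C8? The charge on C8 at the transition state of the 4-fluorophenyl member, -0.22 e, is more positive than that at the transition state of the isopropyl member, -0.25 e. At the other end of that forming bond, the calculation places 0.03 e on C3 at the transition state of the isopropyl member, against 0.05 e on C3 at the transition state of the 4-fluorophenyl member.

Where does each path end? The reaction energy in electronic energy between the separate, relaxed molecules of the two sides at ωB97M-V/def2-TZVP//B3LYP-D3(BJ)/def2-SVP in the gas phase for the isopropyl member, -96.2 kcal/mol, and that for the 4-fluorophenyl member, -96.8 kcal/mol, are about the same. A second pair of barriers remains for the reader to set beside the opening pair: the barrier in electronic energy above the separated molecules at B3LYP-D3(BJ)/def2-SVP in the gas phase for the isopropyl member, 7.0 kcal/mol, is higher than that for the 4-fluorophenyl member, 4.9 kcal/mol.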